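Look at the reactant `[H]/N=[C:6](\[NH-:4])[N@+:1](C)(N)[CH:8]=C` and see what sits on the reacting atoms. N1 is drawn with a positive formal charge and carries four groups: a methyl group, an amino group, the vinyl carbon C8 and the amidine carbon C6. C6 in turn bears an imine nitrogen and N4, which is drawn with one hydrogen and a negative formal charge. Plus and minus are thus separated by a single carbon, C6.

Now look at the product `[H]/N=[C:6](\[NH:4][CH:8]=C)[N:1](C)N`. What has moved? The vinyl group. The bond N1-C8 breaks and the bond N4-C8 forms, and both formal charges are gone from the drawing. C8 keeps its double bond to the terminal methylene carbon on both sides of the arrow.

Which atoms take part at the saddle point? N1, C6, N4 and C8, and there they form a ring of four atoms. C8 travels from one nitrogen to the other across C6.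

How high is the climb for such a shift, and how much does the answer move when the level of theory changes? Before any energy, you need the convention: barriers are counted from the minimum at the reactant end of the path; unless something else is named they are given in electronic energy, in the gas phase, at B3LYP-D3(BJ)/def2-SVP. The saddle point and the minima on both sides were optimised at that level; every other level is a single point on those structures.

Start with the geometry's own level, where the calculation gives a barrier of 27.6 kcal/mol in electronic energy above the minimum at the reactant end of the path at B3LYP-D3(BJ)/def2-SVP in the gas phase. For the energy change between the two ends it gives a reaction energy of -33.2 kcal/mol in electronic energy between the minima at the two ends of the path at B3LYP-D3(BJ)/def2-SVP in the gas phase.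

Next, keep functional and basis set and take the dispersion term away. The calculation then gives a barrier of 26.9 kcal/mol in electronic energy above the minimum at the reactant end of the path at B3LYP/def2-SVP//B3LYP-D3(BJ)/def2-SVP in the gas phase. What does the term do to the barrier? Here at B3LYP-D3(BJ)/def2-SVP, in electronic energy, the D3(BJ) dispersion term moves the barrier, counted from the minimum at the reactant end of the path, by 0.8 kcal/mol, which counts as about the same. The companion number is a reaction energy of -35.5 kcal/mol in electronic energy between the minima at the two ends of the path at B3LYP/def2-SVP//B3LYP-D3(BJ)/def2-SVP in the gas phase.

Now change both the functional and the basis set. The calculation gives a barrier of 29.5 kcal/mol in electronic energy above the minimum at the reactant end of the path at M06-2X/def2-TZVP//B3LYP-D3(BJ)/def2-SVP in the gas phase, along with a reaction energy of -30.1 kcal/mol in electronic energy between the minima at the two ends of the path at M06-2X/def2-TZVP//B3LYP-D3(BJ)/def2-SVP in the gas phase. And the shift against the geometry's own level? For this saddle point, going from B3LYP-D3(BJ)/def2-SVP to M06-2X/def2-TZVP//B3LYP-D3(BJ)/def2-SVP, in electronic energy in the gas phase, raises the barrier, counted from the minimum at the reactant end of the path, by 1.9 kcal/mol.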